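`COC(=O)[c:4]1c(=O)o[cH:5][cH:6][cH:2]1.C[C:1](Cl)=[CH2:8]`

Starting from the drawing: C4 carries the ester group and is bonded to the ring carbonyl carbon. C5 is bonded to the ring oxygen. C2 and C6 lie between C4 and C5 and bear only hydrogens. On the other molecule, C1 has a methyl group and a chlorine, while C8 is a bare methylene end. The reaction as drawn is `COC(=O)[c:4]1c(=O)o[cH:5][cH:6][cH:2]1.C[C:1](Cl)=[CH2:8]>>COC(=O)[C@@:4]12C(=O)O[C@@H:5]([CH:6]=[CH:2]1)[C@:1](C)(Cl)[CH2:8]2`. As drawn, from left to right, this step is a Diels-Alder reaction of a 2-pyrone with an alkene. Two bonds form, C4-C8 and C5-C1. C2-C6 rises to a double bond, while C4-C2, C6-C5 and C8-C1 each drop to a single bond.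

The forecaster reasoned that the pyrone would have to give up a good part of its cyclic delocalization. It expected the ester group to lose conjugation as well. It thought a simple alkene would be a weakly activated dienophile. The forecaster judged the pyrone's diene electron-poor and C8 weakly electron-rich. It expected that mild match and an asynchronous approach to moderate the barrier. For the overall energy, the forecaster reasoned that two new sigma bonds in place of two pi bonds would pay off. It expected the lost delocalization and the quaternary centre at C1 to reduce that gain.

One convention first: unless something else is named, an energy here is an electronic energy at ωB97M-V/def2-TZVP on geometries from B3LYP-D3(BJ)/def2-SVP in the gas phase, and a barrier is counted from the separated molecules. The calculation arrives at a 23.5 kcal/mol barrier in electronic energy above the separated molecules at ωB97M-V/def2-TZVP//B3LYP-D3(BJ)/def2-SVP in the gas phase. The blind forecast of 24.0 kcal/mol for the barrier in electronic energy above the separated molecules at ωB97M-V/def2-TZVP//B3LYP-D3(BJ)/def2-SVP in the gas phase lies 0.5 kcal/mol over the calculated value and counts as a hit.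

Now the kinds of energy, one at a time. Zero-point energy is the vibrational energy a molecule keeps even in its lowest state. With that term included, the saddle point stands at a 24.8 kcal/mol barrier in electronic energy with zero-point energy above the separated molecules at ωB97M-V/def2-TZVP//B3LYP-D3(BJ)/def2-SVP in the gas phase. Enthalpy comes next, with a 24.1 kcal/mol barrier in enthalpy above the separated molecules at ωB97M-V/def2-TZVP//B3LYP-D3(BJ)/def2-SVP in the gas phase. Free energy brings a 38.9 kcal/mol barrier in free energy (harmonic, 1 atm) above the separated molecules at ωB97M-V/def2-TZVP//B3LYP-D3(BJ)/def2-SVP in the gas phase. Treating the low modes differently gives a 39.1 kcal/mol barrier in free energy (low modes after Grimme, 1 atm) above the separated molecules at ωB97M-V/def2-TZVP//B3LYP-D3(BJ)/def2-SVP in the gas phase. The other standard state has a 37.0 kcal/mol barrier in free energy (harmonic, 1 M) above the separated molecules at ωB97M-V/def2-TZVP//B3LYP-D3(BJ)/def2-SVP in the gas phase. Combining that standard state with the low-mode treatment gives a 37.2 kcal/mol barrier in free energy (low modes after Grimme, 1 M) above the separated molecules at ωB97M-V/def2-TZVP//B3LYP-D3(BJ)/def2-SVP in the gas phase.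

Up to here every count began at the separated molecules. What changes with the other starting point? The minimum at the reactant end of the path holds the two partners as a complex, and from there the calculation has a 30.6 kcal/mol barrier in electronic energy above the complex of the two partners at ωB97M-V/def2-TZVP//B3LYP-D3(BJ)/def2-SVP in the gas phase. Enthalpy from that zero gives a 29.9 kcal/mol barrier in enthalpy above the complex of the two partners at ωB97M-V/def2-TZVP//B3LYP-D3(BJ)/def2-SVP in the gas phase. Free energy from that zero gives a 33.6 kcal/mol barrier in free energy (harmonic, 1 M) above the complex of the two partners at ωB97M-V/def2-TZVP//B3LYP-D3(BJ)/def2-SVP in the gas phase.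

Now where the step leads. The path has a -22.7 kcal/mol reaction energy in electronic energy between the minima at the two ends of the path at ωB97M-V/def2-TZVP//B3LYP-D3(BJ)/def2-SVP in the gas phase. The geometry method gives a -14.4 kcal/mol reaction energy in electronic energy between the minima at the two ends of the path at B3LYP-D3(BJ)/def2-SVP in the gas phase. The relaxed molecules show a -29.7 kcal/mol reaction energy in electronic energy between the separate, relaxed molecules of the two sides at ωB97M-V/def2-TZVP//B3LYP-D3(BJ)/def2-SVP in the gas phase. The blind forecast of -22.0 kcal/mol for the reaction energy in electronic energy between the separate, relaxed molecules of the two sides at ωB97M-V/def2-TZVP//B3LYP-D3(BJ)/def2-SVP in the gas phase lies 7.7 kcal/mol over the calculated value.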